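Read as drawn, the case is `CC(=O)c1cccc([C:5]#[N+:2][S-:7])c1.[CH:4]#[CH:1]>>CC(=O)c1cccc(-[c:5]2[n:2][s:7][cH:1][cH:4]2)c1`. One partner is `CC(=O)c1cccc([C:5]#[N+:2][S-:7])c1`, a benzene ring with two substituents meta to each other: an acetyl group and a chain of three atoms, C5, N2 and S7. C5 is bonded to a ring carbon and, by a triple bond, to N2. N2 bears the formal positive charge, and S7, at the end of the chain, bears the formal negative charge and carries no substituent. The acetyl group stands on the benzene ring, meta to the ring carbon that bears C5, so it sits neither on a reacting atom nor on an atom next to one. Among the reacting atoms of this partner, the aryl ring on C5 is the one group present. The other partner is `[CH:4]#[CH:1]`, the parent alkyne: C1 and C4 are joined by a triple bond, and each bears one hydrogen and nothing else. As drawn, these two carbons are equivalent, so their labels serve to tell apart the carbon that ends up on C5 from the one that ends up on S7. As drawn, from left to right, this step is a 1,3-dipolar cycloaddition of a nitrile sulfide to an alkyne.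

Two bonds form, C5-C4 and S7-C1, so each end of the three-atom chain takes up one carbon of the alkyne. Neither partner loses an atom, and no bond breaks outright. The product is `CC(=O)c1cccc(-[c:5]2[cH:4][cH:1][s:7][n:2]2)c1`. It carries a five-membered ring that holds one nitrogen, one sulfur and three carbons, attached to the unchanged acetyl-bearing benzene ring. Going round the new ring, the atoms run C5, N2, S7, C1, C4 and back to C5. C5-N2 and C4-C1, each drawn as a triple bond in its partner, are ring bonds in the product, and the order of each goes down. These drawings show the two ends of the step and nothing of the path between them. At the product end, C1 and C4 have kept their hydrogens, C5 has kept its aryl ring, and the formal charges on N2 and S7 are gone.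

Energies are electronic, at B3LYP-D3(BJ)/def2-SVP in the gas phase, counted from the complex of the two partners; how far a bond has come means the share made of its change in Wiberg bond order between the path's two ends. The barrier comes to 12.4 kcal/mol, the reaction energy to -77.4 kcal/mol. The saddle point in numbers: C5-C4 2.28 Å (bond order 0.24) and S7-C1 2.77 Å (bond order 0.22). 18%: so far, on the mean, the two forming bonds have come at the saddle point; over 205 steps of the class, computed alike, the median is 18%, and the middle eight tenths run from 16% to 20%: this step lies inside that span. Of these steps the half with a reaction energy of -75.4 kcal/mol or under has its saddle points at a median of 17%, the other half at 19%: in this class the bonds have come less far at the saddle points of the more downhill steps; this step is of the more downhill half. Beside two other classes computed alike, from the most downhill on, each with its median reaction energy and the median of how far the bonds have come at its saddle points: this step's class, 205 steps: -75.4 kcal/mol, 18%; a hetero-Diels-Alder reaction of a heterodiene with an alkene, 165 steps: -29.0 kcal/mol, 35%; a 1,3-dipolar cycloaddition of nitrous oxide to an alkene, 71 steps: +0.9 kcal/mol, 42%. Within 2 points of the median of this step's class: there lie eight of ten or more of its steps, and so much a next step of the class has to allow for; less far the more downhill that next step is. At the more reliable ωB97M-V/def2-TZVP the median reaction energy for the 1,3-dipolar cycloaddition of nitrous oxide to an alkene would be about -5 kcal/mol in place of +0.9 kcal/mol, so over half of the steps counted for it are downhill, not uphill.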